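Notes to self, starting from the bonds to make and break, by atom label: all of them read off `CC(C)(C)O[C:4]1=[CH:3][CH2:7][S:8][CH:9]=[CH:5]1>>CC(C)(C)O/[C:4]([CH:3]=[CH2:7])=[CH:5]/[CH:9]=[S:8]`.

The step drawn here, read from left to right, is a six-electron ring opening of a 2H-thiopyran, in which the bond from sulfur to the saturated ring carbon breaks, to an open-chain thiocarbonyl compound with a cis middle double bond.

S8-C7 breaks, and that is the one bond drawn as lost outright; no pair of atoms is newly joined on the product side. The reactant is a six-membered ring of C4, C3, C7, S8, C9 and C5, with sulfur as its one ring heteroatom. Its two drawn double bonds are C3-C4 and C5-C9, and each of them drops to a single bond. C7-C3 rises to a double bond, C4-C5 rises to a double bond, and S8-C9 rises to a double bond. The product is an open chain running S8, C9, C5, C4, C3, C7, with sulfur at one terminus and a methylene end at the other. C7 carries two hydrogens, and C3, C5 and C9 carry one each. C4 carries the tert-butoxy group through its oxygen, and that group is the one substituent beyond hydrogen anywhere along the chain. S8 carries no hydrogen.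

The energies are electronic, in the gas phase; only the level of the energy changes: the geometries are those of B3LYP-D3(BJ)/def2-SVP; each reaction energy is taken between the reactant and the product, each at its lowest located minimum. At B3LYP-D3(BJ)/def2-SVP this step's reaction energy is 9.0 kcal/mol; at ωB97M-V/def2-TZVP it is 15.0 kcal/mol: a shift of +6.0 kcal/mol. In this class, with 290 steps counted, the median shift is +5.6 kcal/mol, with eight of ten between +3.8 kcal/mol and +7.0 kcal/mol; this step, one of those counted, lies inside that span. Given a further step of the class, its reaction energy at B3LYP-D3(BJ)/def2-SVP plus 5.6 kcal/mol stands for the one at ωB97M-V/def2-TZVP, with a margin of 1.8 kcal/mol (how far the span above reaches from its median); what the margin covers is the shift's spread among the counted steps, not the error of either level. On this step: 9.0 kcal/mol plus 5.6 kcal/mol gives 14.6 kcal/mol, where ωB97M-V/def2-TZVP gives 15.0 kcal/mol, 0.4 kcal/mol away, inside the margin.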